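Put two drawings on the board, the first reaction `C=CC(C)(N)[C:6](N)=[O:8].[H][H]>>C=CC(C)(N)[CH:6](N)[OH:8]` and the second reaction `C[C:10](O)=[O:5].C[C:1](N)=[CH2:2]>>C[C:10]1(O)[O:5][CH2:2][C:1]1(C)N`. Read each from left to right, and keep your eye on the numbered atoms: they are the ones whose bonds change.

Begin with the first reaction. What goes in? On the left you have dihydrogen and an amide. The amide carbon is C6, double-bonded to O8 and carrying an amino group. Its other neighbour is a carbon with three further groups: a vinyl group, a methyl group and a second amino group. In dihydrogen, Ha and Hb are joined to each other and to nothing else. Now go to the right-hand side. Hb sits on C6, so the C6-Hb bond forms. Ha sits on O8, so the O8-Ha bond forms. Ha-Hb breaks, and C6-O8 drops to a single bond. What is there at the end that was not there at the start? You find a hydroxyl group on C6, made from O8 and Ha, with Hb on the same carbon and the amino group still in place. C6 now carries four single bonds, to oxygen, hydrogen, nitrogen and carbon. The vinyl group, the methyl group and the other amino group come through unchanged on the drawing. At the transition state the reacting atoms C6, O8, Ha and Hb form a ring of four atoms. All barriers here stand at ωB97M-V/def2-TZVP on geometries from B3LYP-D3(BJ)/def2-SVP in the gas phase; each barrier is counted from the separated molecules. A frequency calculation at B3LYP-D3(BJ)/def2-SVP gives the zero-point and thermal terms; the temperature is 298.15 K. The barrier of the first reaction, kind by kind, in kcal/mol: 69.4 (electronic energy), 70.9 (with zero-point energy), 69.0 (enthalpy), 78.2 (free energy, harmonic, 1 atm), 76.2 (free energy, low modes after Grimme, 1 M).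

Turn to the second drawing. The second reaction starts from acetic acid and an alkene. In the acid, C10 carries a methyl group and a hydroxyl group and is double-bonded to O5. In the alkene, C1 carries a methyl group and an amino group and is double-bonded to C2, a methylene end. On the right-hand side C10 is joined to C1, so the C10-C1 bond forms. O5 is joined to C2, so the O5-C2 bond forms. C1-C2 drops to a single bond, and C10-O5 drops to a single bond as well. Every atom of the acid and of the alkene stands in the product. That product is an oxetane, a ring of four atoms: C10, O5, C2 and C1. Count the bonds at C10 on the right, and you get four single bonds, to the methyl carbon, the hydroxyl oxygen, O5 and C1. C1 likewise carries four single bonds, to C10, C2, its methyl carbon and nitrogen. C10, O5, C2 and C1 are also the reacting atoms, and at the transition state they form a ring of four atoms. The barrier of the second reaction, kind by kind, in kcal/mol: 70.0 (electronic energy), 70.6 (with zero-point energy), 69.8 (enthalpy), 83.8 (free energy, harmonic, 1 atm), 81.8 (free energy, low modes after Grimme, 1 M). At 298.15 K a move of the standard state from 1 atm to 1 M takes 1.9 kcal/mol (RT ln 24.46) off both free-energy barriers: two molecules become one saddle point in each reaction. Apart from the standard state, the last step moves the first reaction's barrier by about -0.1 and the second's by about 0.0 kcal/mol: the low modes' treatment after Grimme.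

Go back to the two drawings and read them side by side. Each takes a carbon-oxygen double bond down to a single bond. Each puts one new bond on the oxygen of that double bond and one on its carbon. The partners are another matter. In the first reaction the partner is dihydrogen, whose own bond breaks, and its two atoms end up apart. In the second reaction the partner is an alkene, whose two carbons stay joined and end up as neighbours in the ring. You can also look at what each product keeps. The first reaction ends in an open chain with its vinyl group in place, and the second ends in the oxetane, with a carbon-carbon bond that neither starting molecule had. Now find the bonds to hydrogen among the bonds that change in each drawing: in the first reaction a hydrogen is among the atoms whose bonds form or break, in the second reaction none is; both start from two molecules and end as one; the two are paired because their electronic barriers lie within 5.0 kcal/mol, their heavy atoms within three, they share no molecule and are not of one class. In electronic energy the two barriers lie within 1.0 kcal/mol of each other; in free energy (low modes after Grimme, 1 M) the second reaction's is the higher by 5.6 kcal/mol. Step by step, the first reaction's barrier less the second's changes by +0.9 with zero-point energy, by -1.1 on the way to enthalpy, by -4.8 on the way to free energy and by 0.0 kcal/mol in the last step: together -5.0 kcal/mol, from -0.6 kcal/mol in electronic energy to -5.6 kcal/mol in free energy (low modes after Grimme, 1 M); a plus raises the first reaction's barrier against the second's. No other step moves the gap as far as the step to free energy does; that step leads in 42 of every 100 pairs of this kind (a hydrogen at the changing bonds in one reaction alone; both from two molecules to one) chosen as this one is, computed alike, in which one step leads at all; what the step to free energy gives, zero-point energy takes back in part. From enthalpy to free energy (harmonic, 1 atm) the second reaction's barrier shifts by +14.0 and the first reaction's by +9.2 kcal/mol; 4.8 kcal/mol lies between the two steps, and the higher one is the second reaction's. The first reaction's step from enthalpy to free energy (harmonic, 1 atm), +9.2 kcal/mol, by its parts: +8.4 from translation, +0.9 from rotation, -0.1 kcal/mol from vibrations. The second reaction's step from enthalpy to free energy (harmonic, 1 atm), +14.0 kcal/mol, by its parts: +10.8 from translation, +5.9 from rotation, -2.7 kcal/mol from vibrations. From the motion of whole molecules (translation and rotation) come 7.4 kcal/mol between the two steps, and 2.6 kcal/mol of that is taken back by the vibrations; in 82 of 100 pairs of this kind in which this step leads the larger of the two differences comes from the motion of whole molecules. In 67 of 100 pairs of this kind the zero-point step is the lower where a hydrogen is among the atoms whose bonds form or break; in this pair it is the other way round; here every pair of the kind is counted, whichever step leads, and only the two zero-point steps are compared.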